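At the reactant end of the path stand two separate molecules, and their connectivity is the place to start. The step as drawn is `COC(=O)C[C:5]#[N+:3][S-:4].COC(=O)O[CH:8]=[CH2:9]>>COC(=O)C[C:5]1=[N:3][S:4][CH2:9][C@H:8]1OC(=O)OC`. As drawn, from left to right, this step is a 1,3-dipolar cycloaddition of a nitrile sulfide to an alkene.

The nitrile sulfide `COC(=O)C[C:5]#[N+:3][S-:4]` holds a chain of three atoms: C5, N3 and S4. C5 is joined to N3 by a triple bond, N3 carries the formal positive charge and S4 the formal negative charge. C5 also bears a methylene group, and that methylene group carries the methyl ester. The alkene `[CH2:9]=[CH:8]OC(=O)OC` has its carbon-carbon double bond between C8 and C9. C8 bears one hydrogen and the oxygen of the methyl carbonate group, and C9 is the methylene end.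

Comparing the two sides of the drawing, two bonds form. C5-C8 joins the carbon of the nitrile sulfide to the oxygen-bearing alkene carbon, and S4-C9 joins the sulfur to the methylene end. C8-C9 drops to a single bond, and C5-N3, triple on the left, is drawn as a double bond on the right. The drawn product `COC(=O)CC1=NSC[C@H]1OC(=O)OC` holds a five-membered ring in which sulfur and nitrogen are neighbours. The ester-bearing methylene group and the carbonate oxygen stand on adjacent ring carbons.

What the drawing cannot give is the energy along the way. Unless something else is named, an energy here is an electronic energy at B3LYP-D3(BJ)/def2-SVP in the gas phase, and a barrier is counted from the complex of the two partners. The bond orders are of Wiberg's kind, in the IAO basis.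

The atoms to look at are the pairs C5 and C8, and S4 and C9. 26% into the stretch of the path in which the bonds change, the electronic energy at B3LYP-D3(BJ)/def2-SVP in the gas phase stands at 14.3 kcal/mol above the complex of the two partners; C5-C8 is 2.39 Å long (bond order 0.16), S4-C9 is 2.77 Å long (0.17).

Where does the transition state lie? The transition state comes at 38% of the stretch of the path in which the bonds change. Judged by how far the bond changes have come, the transition state is early. How high is the barrier? The calculation gives a barrier in electronic energy above the complex of the two partners at B3LYP-D3(BJ)/def2-SVP in the gas phase that comes to 15.7 kcal/mol. Beside it stands a barrier in electronic energy above the complex of the two partners at ωB97M-V/def2-TZVP//B3LYP-D3(BJ)/def2-SVP in the gas phase that comes to 18.4 kcal/mol. The path runs in one stage.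

The new bonds C5-C8 and S4-C9 are the place to look once more, now on the far side of the transition state. 97% into the stretch of the path in which the bonds change, the electronic energy at B3LYP-D3(BJ)/def2-SVP in the gas phase stands at 19.7 kcal/mol below the complex of the two partners; C5-C8 is 1.57 Å long (bond order 0.93), S4-C9 is 2.17 Å long (0.88).

At 97% of that stretch the path is not yet at its end: the energy there lies 13.8 kcal/mol above the minimum at the product end of the path. The step carries a reaction energy of -33.5 kcal/mol in electronic energy between the minima at the two ends of the path at B3LYP-D3(BJ)/def2-SVP in the gas phase. This step's reaction energy is better taken from ωB97M-V/def2-TZVP, which on the same geometries gives -43.6 kcal/mol.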